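`CC(=O)OC[C:7](=[O:3])[CH:1]=[C:10]=[O:2].CS(=O)(=O)/[N:4]=[CH:9]/C`

An acetoxymethyl group sits on the ketone carbon C7 and a methanesulfonyl group on the imine nitrogen N4 in the step `CC(=O)OC[C:7](=[O:3])[CH:1]=[C:10]=[O:2].CS(=O)(=O)/[N:4]=[CH:9]/C>>CC(=O)OC[C:7]1=[CH:1][C:10](=[O:2])[N:4](S(C)(=O)=O)[C@@H:9](C)[O:3]1`. As drawn, from left to right, this step is a [4+2] cycloaddition of an alpha-oxoketene with an imine to a 2,3-dihydro-1,3-oxazin-4-one. On the left, the first molecule is a ketene: its terminal carbon C10 carries O2, and its other ketene carbon, C1, bears one hydrogen and is joined to C7, whose carbonyl oxygen is O3. The second molecule is an imine whose carbon C9 bears a methyl group and one hydrogen, with N4 as its double-bonded partner. On the right stands a single molecule, and it contains a six-membered ring with one oxygen and one nitrogen among its members. The ring atoms in sequence are O3, C7, C1, C10, N4 and C9. Two bonds are new on the product side: O3-C9 forms, and C10-N4 forms. No pair of bonded atoms is parted, and three drawn double bonds are gone as double bonds: O3-C7 drops to a single bond, C1-C10 drops to a single bond, and C9-N4 drops to a single bond. C7-C1 rises to a double bond. In the product, C10 is a carbonyl carbon bonded to the sulfonyl-bearing nitrogen N4, and C9 is a stereocentre, drawn with one defined configuration, that bears O3, N4, the methyl group and one hydrogen.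
The energies are electronic, in the gas phase; a reaction energy is the difference between the separate, relaxed molecules of the two sides; only the level of the energy changes: the geometries are those of B3LYP-D3(BJ)/def2-SVP. At B3LYP-D3(BJ)/def2-SVP this step's reaction energy is -37.0 kcal/mol; at B3LYP-D3(BJ)/def2-TZVP it is -26.3 kcal/mol, a shift of +10.7 kcal/mol. For this class (40 counted steps), the median shift is +11.1 kcal/mol, with eight of ten between +8.6 kcal/mol and +12.3 kcal/mol; among those counted, this step lies inside that span. For a further step of this class, its reaction energy at B3LYP-D3(BJ)/def2-SVP plus 11.1 kcal/mol stands for the one at B3LYP-D3(BJ)/def2-TZVP, allowing 2.5 kcal/mol (how far the span above reaches from its median); that margin is on the change of level alone. On this step: -37.0 kcal/mol plus 11.1 kcal/mol gives -25.9 kcal/mol, where B3LYP-D3(BJ)/def2-TZVP gives -26.3 kcal/mol, a gap of 0.4 kcal/mol, inside the margin.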